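Here is the step on the board, and I want you to read it slowly: `CC(=O)O[C@@H]1[C@H](OC(C)=O)[C@@H](C[S@@+](C)[O-])O[C@H]1n1cnc2c(N)n[c:4]([Cl:3])nc21.c1cc[n-:2]c1>>CC(=O)O[C@@H]1[C@H](OC(C)=O)[C@@H](C[S@@+](C)[O-])O[C@H]1n1cnc2c(N)n[c:4](-[n:2]3cccc3)nc21.[Cl-:3]`. On seeing these structures the forecaster thought that C4 should be a reasonable site for an anion to attack. It reasoned that both ring nitrogens next to C4 could take up negative charge. As drawn, the step is an attack of an anion on an aromatic carbon that bears a halogen. What must change? You can read that off the drawing: C4-N2 forms and C4-Cl3 breaks, and the chlorine leaves as chloride. The base has a six-membered ring fused to a five-membered ring, and the pyrrolide is a five-membered ring with a negative charge on nitrogen. In the product that ring is bonded to C4 through N2.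

So how hard should this be? The forecaster expected the amino group on the six-membered ring to make C4 less electrophilic. It reasoned that the fused imidazole ring would do the same in a milder way. It judged that the pyrrolide would be a soft anion and only moderately basic. What would the anion have to pay? The forecaster pictured it bound to the substrate through contacts that it would have to give up. It expected a further price for disturbing the ring at C4. From these costs the forecaster inferred a single figure for the barrier.

And the two bonds at the saddle point, what would you draw? The forecaster pictured C4 becoming tetrahedral with chloride attached. It reasoned that C4-N2 should be well developed there and that C4-Cl3 should be stretched.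

Now for the calculation: barriers count from the complex of the two partners, in gas-phase free energy (Grimme's treatment of low modes, 298 K, 1 atm), unless noted. OrbMol v2 (a neural network potential) yielded both energies and geometries. How high is the climb? The substrate and the pyrrolide face a 17.4 kcal/mol barrier. The blind guess of 15.0 kcal/mol for the barrier turned out 2.4 kcal/mol too low. And the energy of the whole step? Here the computation yields a -42.1 kcal/mol reaction energy between the path's two minima, the products staying together as one complex. The path began from a single initial conformer.

Now look at the bonds in the one picture at the saddle point. Bond orders (Wiberg) and charges come from GFN2-xTB. You see a C4-N2 bond order of 0.36 at the saddle point and a C4-Cl3 bond order of 0.92. What about charge between the two partners? The pyrrolide has given up charge at the transition state, and the substrate has taken up charge at the saddle point.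

Now the lengths, bond by bond. Take C4-N2: the transition state shows C4-N2 of length 2.07 Å at the saddle. The guess of 1.90 Å for C4-N2 was 0.17 Å too short. The product has C4-N2 at 1.41 Å at the product end. What about C4-Cl3? The reactant has a C4-Cl3 separation of 1.75 Å at the start of the path, and the transition state has C4-Cl3 measuring 1.77 Å in the transition state. The forecast of 2.15 Å for C4-Cl3 was 0.38 Å too long. The potential stands in for ωB97M-V/def2-TZVPD. The energy of the saddle point was lowered by three tenths of a kcal/mol, a shift fitted to DFT on similar steps.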